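Before any energy is quoted, what do the drawn structures say? The reactant `CCC[C@H:7]([CH3:5])[S@:8](C)=[O:2]` has a sulfur atom, S8, that carries a methyl group, the oxygen O2 and the carbon C7. C7 in turn bears a propyl chain and the methyl carbon C5, and H5 is one of the hydrogens on C5. On the other side stand the alkene `[CH2:5]=[CH:7]CCC` and the small sulfur fragment `C[S:8][OH:2]`, in which O2 holds the former H5.

Which bonds have to change to get from one side to the other? H5-O2 forms. H5-C5 breaks, and C7-S8 breaks as well. C5-C7 rises to a double bond, and S8-O2 drops to a single bond. The reacting atoms are thus H5, O2, C5, C7 and S8, all within one molecule, and two molecules come out of it.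

What has to be known next is how high the saddle point of this step lies, and by which convention that height is counted. Here the level is B3LYP-D3(BJ)/def2-SVP in the gas phase and the energies are given in electronic energy, unless something else is named; a barrier is counted from the reactant at its lowest located minimum. For the saddle point the optimisation yields a barrier of 23.2 kcal/mol in electronic energy above the reactant at its lowest located minimum at B3LYP-D3(BJ)/def2-SVP in the gas phase.

A sceptic asks at once: what does the same saddle point cost when other levels are applied as single points to these optimised structures? Without the dispersion term and in another basis set, the calculation gives a barrier of 26.9 kcal/mol in electronic energy above the reactant at its lowest located minimum at B3LYP/6-31G(d)//B3LYP-D3(BJ)/def2-SVP in the gas phase. The next level to ask about keeps the name of the geometry's own and exchanges the basis set, and its answer is a barrier of 29.9 kcal/mol in electronic energy above the reactant at its lowest located minimum at B3LYP-D3(BJ)/def2-TZVP//B3LYP-D3(BJ)/def2-SVP in the gas phase. In that same basis set a different functional name comes next, with a barrier of 32.1 kcal/mol in electronic energy above the reactant at its lowest located minimum at PBE0-D3(BJ)/def2-TZVP//B3LYP-D3(BJ)/def2-SVP in the gas phase. Two range-separated levels remain. One of them returns a barrier of 35.3 kcal/mol in electronic energy above the reactant at its lowest located minimum at ωB97M-V/def2-TZVP//B3LYP-D3(BJ)/def2-SVP in the gas phase. The other returns a barrier of 35.4 kcal/mol in electronic energy above the reactant at its lowest located minimum at ωB97X-D/def2-TZVP//B3LYP-D3(BJ)/def2-SVP in the gas phase.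

And what of the energy between the two sides? For the geometry's own level the result is a reaction energy in electronic energy between the separate, relaxed molecules of the two sides at B3LYP-D3(BJ)/def2-SVP in the gas phase that comes to 13.7 kcal/mol. The single points, in the order used above, begin with a reaction energy in electronic energy between the separate, relaxed molecules of the two sides at B3LYP/6-31G(d)//B3LYP-D3(BJ)/def2-SVP in the gas phase that comes to 11.4 kcal/mol. Next stands a reaction energy in electronic energy between the separate, relaxed molecules of the two sides at B3LYP-D3(BJ)/def2-TZVP//B3LYP-D3(BJ)/def2-SVP in the gas phase that comes to 19.4 kcal/mol. Then comes a reaction energy in electronic energy between the separate, relaxed molecules of the two sides at PBE0-D3(BJ)/def2-TZVP//B3LYP-D3(BJ)/def2-SVP in the gas phase that comes to 24.7 kcal/mol. The two remaining levels supply a reaction energy in electronic energy between the separate, relaxed molecules of the two sides at ωB97M-V/def2-TZVP//B3LYP-D3(BJ)/def2-SVP in the gas phase that comes to 19.8 kcal/mol and a reaction energy in electronic energy between the separate, relaxed molecules of the two sides at ωB97X-D/def2-TZVP//B3LYP-D3(BJ)/def2-SVP in the gas phase that comes to 20.5 kcal/mol.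

How far does each barrier stand from that of the geometry's own level? Taking the levels in the same order, going from B3LYP-D3(BJ)/def2-SVP to B3LYP/6-31G(d)//B3LYP-D3(BJ)/def2-SVP, in electronic energy in the gas phase, raises the barrier, counted from the reactant at its lowest located minimum, by 3.7 kcal/mol. Going from B3LYP-D3(BJ)/def2-SVP to B3LYP-D3(BJ)/def2-TZVP//B3LYP-D3(BJ)/def2-SVP, in electronic energy in the gas phase, raises the barrier, counted from the reactant at its lowest located minimum, by 6.7 kcal/mol. Going from B3LYP-D3(BJ)/def2-SVP to PBE0-D3(BJ)/def2-TZVP//B3LYP-D3(BJ)/def2-SVP, in electronic energy in the gas phase, raises the barrier, counted from the reactant at its lowest located minimum, by 8.9 kcal/mol. Going from B3LYP-D3(BJ)/def2-SVP to ωB97M-V/def2-TZVP//B3LYP-D3(BJ)/def2-SVP, in electronic energy in the gas phase, raises the barrier, counted from the reactant at its lowest located minimum, by 12.1 kcal/mol. Going from B3LYP-D3(BJ)/def2-SVP to ωB97X-D/def2-TZVP//B3LYP-D3(BJ)/def2-SVP, in electronic energy in the gas phase, raises the barrier, counted from the reactant at its lowest located minimum, by 12.2 kcal/mol.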